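`c1n([cH:1][c:3]([C:4]([NH:5][c:2]2nn(C)cn2)=[O:7])n1)Cc1ccc(Cl)c(c1)C(F)(F)F`

Next to the bond that turns stand a carbonyl carbon, C4, which carries O7 and an imidazole ring through C3, and an amide nitrogen, N5, which carries H5 and a triazole ring through C2. The molecule is this: `c1n([cH:1][c:3]([C:4]([NH:5][c:2]2nn(C)cn2)=[O:7])n1)Cc1ccc(Cl)c(c1)C(F)(F)F` The moving part is C4-N5. The step is a turn about the bond from carbon to nitrogen of an N-aryl amide. The triazole ring bears a methyl group on a ring nitrogen, and the imidazole ring bears, on a ring nitrogen, a benzyl group with chlorine and trifluoromethyl substituents. Both geometries and energies are those of OrbMol v2 (a neural network potential).

A blind forecast came first; it saw the drawing, the type of step and a note on the start, and no number. The forecaster took C4-N5 as an amide bond with partial double-bond character, and traced the barrier mainly to lost donation of the nitrogen lone pair into the carbonyl. It placed C2 on the oxygen side at the start, with H5 pointing at the imidazole nitrogen next to C3 in a weak hydrogen contact. The electron-poor triazole and the heteroaryl ring on C4 both seemed to weaken the amide resonance, which pointed to a barrier below that of a simple alkyl amide, with some offset from the lost contact. At the end it pictured H5 beside O7 and the two rings facing each other, crowded, with their ring nitrogens repelling and both rings partly leaving the amide plane, which put the end above the start. At the saddle point it had the nitrogen pyramidalising, its lone pair perpendicular to the carbonyl system, and C4-N5 stretching.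

The calculation then gave its own account, beginning with the energies. Gas-phase electronic energy is meant, counted from the first minimum. The turn passes through a saddle point 6.8 kcal/mol above the start. The path was followed from one starting conformer. On the barrier the forecaster named 16.0 kcal/mol, which is 9.2 kcal/mol too high. The second minimum sits 2.7 kcal/mol below the first, which leaves a return barrier of 9.5 kcal/mol. For the end minus the start the guess stood at 7.0 kcal/mol, 9.7 kcal/mol too high. OrbMol v2 stands in for ωB97M-V/def2-TZVPD.

The geometry along the path completes the account. C2 and H5 trade places: C2 is on the side of O7 before the turn, H5 after the turn. Before the turn the torsion O7-C4-N5-H5 is about 155°, at the saddle point 72°, after the turn about 10°. Before the turn the torsion O7-C4-N5-C2 is about 0°, at the saddle point -54°, after the turn about -160°. At the saddle point C2 and H5 straddle the carbonyl plane and lean toward O7. C4-N5 is 1.39 Å before the turn, 1.46 Å at the saddle point and 1.39 Å after the turn, and the guess for the axis at the saddle point, 1.43 Å, proved 0.03 Å too short. The angle sum at N5 is 355° before the turn, about 335° at the transition state and 360° after the turn. C4-O7 is 1.20 Å before the turn, 1.20 Å at the transition state and 1.21 Å after the turn. Elsewhere in the molecule, a turn about C2-N5 comes with the motion, and the group joined through C4-C3 turns as well. At the saddle point the twist about C4-C3 (zero when flat) comes to about 10°; it is about 30° before the turn and about 35° after the turn. Just one of the two ways over the top was computed.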